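`COc1ccc([CH:2]=[N+:8]=[N-:4])cc1.Br[C:6]#[CH:3]>>COc1ccc([C@@H:2]2[N:8]=[N:4][C:6](Br)=[CH:3]2)cc1`

`COc1ccc([CH:2]=[N+:8]=[N-:4])cc1.C[C:6]#[CH:3]>>COc1ccc([C@H:2]2[N:8]=[N:4][C:6](C)=[CH:3]2)cc1`

Read from left to right, both reactions drawn here are of one class: each is a 1,3-dipolar cycloaddition of a diazo compound to an alkyne.

One swap separates the two drawings: the bromo member has a bromine atom on C6, the methyl member a methyl group there. The diazo partner is the same molecule in both: a para-methoxyphenyl ring on C2, with C2 also carrying a hydrogen and starting the chain C2, N8, N4. Formal charges as drawn: plus on N8, minus on N4. The other partner is a terminal alkyne, with C3 and C6 joined by the triple bond and C3 holding a hydrogen: bromoacetylene in the bromo member, propyne in the methyl member. Two bonds form, alike in both reactions: C2-C3 and N4-C6. Nothing is drawn as breaking. C2-N8 drops to a single bond, and C3-C6 goes from triple to double. The changed group sits directly on a reacting atom: C6 is one end of the new N4-C6 bond. Each product is a ring of five atoms, C2, N8, N4, C6, C3, with the two nitrogens doubly bonded to each other. C2 is now a saturated ring carbon bearing the aryl ring and a hydrogen, and C6 keeps the bromine or the methyl group.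

Two barriers that lie 1.0 kcal/mol or less apart count as too close to call; a barrier means, for both members, the height above the separated molecules; the barriers are told in electronic energy, in the gas phase; each structure is the one optimised at B3LYP-D3(BJ)/def2-SVP, whatever the level of its energy.

At B3LYP-D3(BJ)/def2-SVP, the bromo member has a barrier of 11.5 kcal/mol and the methyl member one of 13.5 kcal/mol, a gap of 2.0 kcal/mol with the bromo member as the lower.

At B3LYP-D3(BJ)/def2-TZVP the calculation gives 13.1 kcal/mol for the bromo member and 15.6 kcal/mol for the methyl member; the gap is 2.5 kcal/mol, and the lower barrier is the bromo member's.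

The barriers move by +1.6 kcal/mol for the bromo member and by +2.1 kcal/mol for the methyl member between B3LYP-D3(BJ)/def2-SVP and B3LYP-D3(BJ)/def2-TZVP: the gap (the methyl member's barrier less the bromo member's) goes from +2.0 kcal/mol to +2.5 kcal/mol and so moves by 0.5 kcal/mol.

Across 327 counted pairs of 313 reactions in this class, by size, the median move is 2.4 kcal/mol for a barrier and 0.4 kcal/mol for a gap, and eight gaps of ten move by 1.0 kcal/mol or less; counted over the 226 pairs whose gap is called at B3LYP-D3(BJ)/def2-SVP: the same order at B3LYP-D3(BJ)/def2-TZVP in 201, the other order in 1, too close to call in 24; this pair is one of those counted.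

When a further pair of the class is taken up, the gap at B3LYP-D3(BJ)/def2-TZVP is usually found within 1.0 kcal/mol of the gap at B3LYP-D3(BJ)/def2-SVP; the barriers themselves move at least twice as far: 2.4 kcal/mol in the median against 0.4 kcal/mol; these numbers leave aside how near either level comes to the truth.

This pair's own move of the gap, 0.5 kcal/mol, lies within the 1.0 kcal/mol of eight in ten; the pair's order holds: the bromo member has the lower barrier at B3LYP-D3(BJ)/def2-SVP and at B3LYP-D3(BJ)/def2-TZVP.

How often such an estimate holds was counted on some computed cases of the class; for further cases it may hold less often.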